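Notes to self on this step, read off the structures: `CC(=O)[N-:3]/[N+:7](C)=[N:8]/C(F)F.CC(=O)[C:5]#[CH:6]>>CC(=O)[N:3]1[N:7](C)[N:8](C(F)F)[CH:6]=[C:5]1C(C)=O`.

Take the nitrogen chain. N3 carries an acetyl group and the formal negative charge. Its neighbour N7 carries a methyl group and the formal positive charge. N8 is double-bonded to N7 and carries a difluoromethyl group, so the chain runs N3, N7, N8 with a substituent on each nitrogen and formal charges on two of them. The molecule as a whole is neutral.

The other molecule is a terminal alkyne. C5 carries an acetyl group, C6 carries a hydrogen, and the triple bond joins the two.

Which end of the chain meets which alkyne carbon? The product says: N3, the nitrogen with the acetyl group, is bonded to C5, the carbon with the acetyl group, and N8 is bonded to C6. The two acetyl groups therefore stand on adjacent ring atoms of the product, whose five-membered ring runs N3, N7, N8, C6, C5.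

Now the bonds. Two bonds form, N8-C6 and N3-C5. N8-N7 drops to a single bond, which leaves N7 with three single bonds and no formal charge in the product as drawn. N3 and N8 also carry no formal charge there. C6-C5 goes from triple to double, and that double bond stays in the ring. Every atom of the two reactants is still present in the product, and the acetyl, methyl and difluoromethyl groups are carried through unchanged.

At the saddle point the reacting atoms form a ring of five atoms.

Energies are electronic, at B3LYP-D3(BJ)/def2-SVP; the barrier is counted from the complex of the two partners; each number in a solvent rests on single points at the gas-phase geometries and is set against the gas phase; 0.5 kcal/mol or less counts as about the same.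

For closing this ring, the calculation gives a barrier of 15.6 kcal/mol in the gas phase.

Acetonitrile lowers the barrier by 1.3 kcal/mol in the conductor-like model and lowers it by 1.6 kcal/mol in SMD.

Toluene lowers the barrier by 0.7 kcal/mol in the conductor-like model and lowers it by 1.1 kcal/mol in SMD.

In the conductor-like model the barrier comes out 0.6 kcal/mol lower in acetonitrile than in toluene.

By charge is meant the IAO charge.

The labelled atoms are N3, N7 and N8 of the nitrogen chain and C5 and C6 of the alkyne: N8-C6 and N3-C5 form at them, N8-N7 goes from double to single, C6-C5 goes from triple to double, and N3-N7 is drawn single on both sides.

At the transition state the labelled atoms bear 0.27 e less charge, signs aside, than at the reactant end of the path.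

In every 100 steps computed alike whose labelled atoms bear over 0.10 e less charge, signs aside, at the transition state, acetonitrile in the conductor-like model lowers the barrier in 31, raises it in 34 and leaves it about the same in 35: this step belongs to the 31 with the lower barrier; in SMD acetonitrile lowers this step's barrier.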